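`CO[C:9]1=[CH:4][C:1](=O)[C@H:5]1Cl`

The one change between the two structures is the group on C5. The chloro member is `CO[C:9]1=[CH:4][C:1](=O)[C@H:5]1Cl`, with chlorine directly on C5. The cyanomethyl member is `CO[C:9]1=[CH:4][C:1](=O)[C@H:5]1CC#N`, with a methylene end on C5 and the cyano group hanging on that methylene carbon. Everything else is identical. Both have a four-membered ring of C1, C4, C9 and C5, with the carbonyl oxygen on C1 and the methoxy group on C9. C5 is bonded to C1 and C9 and keeps one hydrogen besides the varied group.

Both members undergo the same ring opening, written here for the chloro member: `CO[C:9]1=[CH:4][C:1](=O)[C@H:5]1Cl>>CO/[C:9]([CH:4]=[C:1]=O)=[CH:5]\Cl`. Reading the two sides against each other, C1-C5 breaks. C1-C4 rises to a double bond, C9-C5 rises to a double bond, and C4-C9 drops to a single bond. The varied group therefore sits directly on an atom that loses a bond, and that atom also ends up in a new double bond.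

Questions for these notes: how high is the barrier with each group? How stretched is C1-C5 at each transition state? Where along the path does each transition state stand? Where does each step end?

Energies come in here, with the convention to keep in mind: unless something else is named, an energy here is an electronic energy at ωB97M-V/def2-TZVP on geometries from B3LYP-D3(BJ)/def2-SVP in the gas phase, and a barrier is counted from the reactant at its lowest located minimum. For the ring opening itself, going from the cyanomethyl member to the chloro member lowers the barrier in electronic energy above the reactant at its lowest located minimum at ωB97M-V/def2-TZVP//B3LYP-D3(BJ)/def2-SVP in the gas phase by 1.2 kcal/mol, from 26.7 kcal/mol to 25.5 kcal/mol.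

Now the two saddle points, one at a time. A note on wording for anything about how far a bond has come: by bond order is meant the Wiberg bond order in the IAO basis, at B3LYP-D3(BJ)/def2-SVP. The bond to look at is the one attached to the varied carbon, the breaking bond C1-C5. In the optimised structures, C1-C5 at the transition state of the cyanomethyl member, 2.16 Å, and that bond at the transition state of the chloro member, 2.16 Å, are about the same.

Next, the position of each saddle point on its path. For the pair, the transition state of the chloro member is late, and the transition state of the cyanomethyl member is central.

Then the far end of the step. The ring is gone, C1 is doubly bonded to both C4 and its oxygen, and the varied group sits on the new double bond at C5. Comparing the two ends, the reaction energy in electronic energy between the separate, relaxed molecules of the two sides at ωB97M-V/def2-TZVP//B3LYP-D3(BJ)/def2-SVP in the gas phase for the cyanomethyl member, 7.0 kcal/mol, is lower than that for the chloro member, 8.2 kcal/mol.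

One last look at the two barriers, this time on the geometry's own level: the barrier in electronic energy above the reactant at its lowest located minimum at B3LYP-D3(BJ)/def2-SVP in the gas phase for the cyanomethyl member, 23.3 kcal/mol, is higher than that for the chloro member, 22.1 kcal/mol.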